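Which bonds change in `COc1ccc([Se@:1](=[O:7])[C@H:5](C)[CH3:2])cc1>>COc1ccc([Se:1][OH:7])cc1.C[CH:5]=[CH2:2]`, and what does each molecule look like on either side?

Take the bonds one at a time: H2-O7 is new on the product side, while H2-C2 and C5-Se1 are gone. As drawn, from left to right, this step is a selenoxide syn elimination. Now the molecules. On the left stands a single molecule, a selenoxide. Its selenium, Se1, has three partners: O7, drawn with a double bond; C5; and a carbon of a benzene ring. That ring bears a methoxy group on the carbon opposite Se1. C5 carries one hydrogen, a methyl group and C2, and C2 is a second methyl carbon, with H2 among its three hydrogens. The drawing marks Se1 as a stereocentre. On the right stand two molecules. One is a selenenic acid, in which Se1 has two partners, the ring carbon and O7, and the selenium-oxygen bond is drawn single. H2 passes from C2 to O7, which makes O7 a hydroxyl oxygen. The other is propene, where C2-C5 rises to a double bond. In propene, C2 is a methylene end with two hydrogens, and C5 holds one hydrogen and the methyl group.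

Each reaction energy is taken between the separate, relaxed molecules of the two sides; the energies are electronic, in the gas phase; the geometries come from B3LYP-D3(BJ)/def2-SVP and stay the same at both levels. This step's reaction energy reads 4.6 kcal/mol at M06-2X/def2-TZVP and 5.6 kcal/mol at ωB97M-V/def2-TZVP, a shift of +1.0 kcal/mol. Among the 99 steps counted for this class, the same change of level shifts the reaction energy by +1.0 kcal/mol in the median, by +0.6 kcal/mol to +1.4 kcal/mol in eight of ten; this step is among those counted and lies inside that span. As to a further step of the class, its reaction energy at M06-2X/def2-TZVP plus 1.0 kcal/mol stands for the one at ωB97M-V/def2-TZVP, usually to within 0.4 kcal/mol, as far as that span reaches from the median; the margin tells how well the one level can stand in for the other in this class, not how accurate either is. On this step 4.6 kcal/mol plus 1.0 kcal/mol gives 5.6 kcal/mol, which is the value computed at ωB97M-V/def2-TZVP to the tenth.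

How often such an estimate holds was counted on some computed cases of the class; for further cases it may hold less often.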